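Let us start with what the drawing gives us: `Fc1ccc([C:1]#[CH:3])cc1.Cl[B:7](Cl)[Cl:6]>>Fc1ccc(/[C:1](=[CH:3]/[Cl:6])[B:7](Cl)Cl)cc1`. On the left, C1 is the inner alkyne carbon and carries the fluorinated benzene ring, while C3 is the terminal alkyne carbon and carries a hydrogen. The other partner is a boron atom, B7, with three chlorines on it, and one of those chlorines is labelled Cl6. On the right, C1 still carries the ring and is now bonded to B7, which keeps its two remaining chlorines. C3 keeps its hydrogen and is now bonded to Cl6. The triple bond between C1 and C3 on the left is drawn as a double bond on the right.

As drawn, from left to right, this step is a haloboration of an alkyne, boron and the halogen adding to one side over four centres.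

Reading across the arrow, we have two bonds that form, C1-B7 and C3-Cl6, and one that breaks, B7-Cl6. The fluorine on the ring takes no part in any of these. That leaves us some things to ask, and we take them one at a time as we walk from the reactant end of the path. For the whole walk, energies are given in electronic energy at B3LYP-D3(BJ)/def2-SVP in the gas phase and a barrier is counted from the complex of the two partners, unless something else is named. Likewise, the charges are IAO charges and the bond orders are of Wiberg's kind, in the IAO basis.

Do the three bonds change together or one after the other? Along the path C1-B7 changes before C3-Cl6, and along the path C1-B7 changes before B7-Cl6. Along the path the bonds change in one stage.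

Where does the transition state lie? The transition state comes at 42% of the stretch of the path in which the bonds change. The climb to it comes out as a 22.2 kcal/mol barrier at B3LYP-D3(BJ)/def2-SVP in the gas phase, in electronic energy, above the complex of the two partners. Beside it we set a 23.8 kcal/mol barrier at ωB97M-V/def2-TZVP//B3LYP-D3(BJ)/def2-SVP in the gas phase, in electronic energy, above the complex of the two partners.

How far have the bonds come at the transition state? Judged by how far the bond changes have come at the transition state, 41% on average (under 40% early, over 60% late), the transition state is central; the per cent of the stretch says where it lies on the way, which is another measure. And how does C1-B7 stand against the other two bonds there? C1-B7 is further along than C3-Cl6 at the transition state, and C1-B7 is further along than B7-Cl6 at the transition state.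

The three bonds around B7 and Cl6 are the ones to read at the next point. 50% of the way along the stretch of the path in which the bonds change, the electronic energy at B3LYP-D3(BJ)/def2-SVP in the gas phase lies 21.2 kcal/mol above the complex of the two partners; C1-B7 measures 1.66 Å (bond order 0.73), C3-Cl6 measures 2.29 Å (0.45), B7-Cl6 measures 1.99 Å (0.73).

Cl6 is the atom we watch from here. Along the path C3-Cl6 and B7-Cl6 change together.

We stay with B7, C3 and Cl6 for the next point on the board. 100% of the way along the stretch of the path in which the bonds change, the electronic energy at B3LYP-D3(BJ)/def2-SVP in the gas phase lies 3.5 kcal/mol below the complex of the two partners; C1-B7 measures 1.56 Å (bond order 0.93), C3-Cl6 measures 1.78 Å (1.00), B7-Cl6 measures 2.62 Å (0.14). The path goes on beyond the point at 100% of that stretch: the energy there is still 7.7 kcal/mol above the minimum at the product end of the path. The calculation gives a reaction energy of -11.2 kcal/mol at B3LYP-D3(BJ)/def2-SVP in the gas phase, in electronic energy, between the minima at the two ends of the path.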